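In `C1CC1[N+:4](=[CH2:1])[O-:7].C/[CH:3]=[N:2]/C>>C[C@H:3]1[O:7][N:4](C2CC2)[CH2:1][N:2]1C`, the bonds to be made are C1-N2 and O7-C3, no bond has to be broken outright, and C1-N4 and N2-C3 each drop to a single bond. As drawn, from left to right, this step is a 1,3-dipolar cycloaddition of a nitrone to an imine.

What are the two molecules? The nitrone `[CH2:1]=[N+:4]([O-:7])C1CC1` offers a chain of three atoms: C1, N4 and O7. C1 is a methylene end, double-bonded to N4. N4 carries a formal positive charge. O7 is joined to N4 by a single bond as drawn and carries a formal negative charge. The imine `C/[CH:3]=[N:2]/C` offers a pair of atoms, C3 double-bonded to N2.

What sits on the reacting atoms? On the nitrone, C1 carries two hydrogens and no other group apart from N4. N4 carries a cyclopropyl group, a three-membered carbon ring joined to N4 through one of its carbons. O7 carries no group at all. On the imine, C3 carries one hydrogen and a methyl group, and N2 carries a methyl group. Each end of the imine thus bears one methyl group, the carbon end of the nitrone bears hydrogens alone, and the cyclopropyl group stands on the central atom of the nitrone.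

Which atom meets which? C1 is bonded to N2 in the product, and O7 is bonded to C3. The carbon end of the nitrone goes to the nitrogen of the imine, and the oxygen of the nitrone goes to the carbon of the imine.

What does the product look like? In `C[C@H:3]1[O:7][N:4](C2CC2)[CH2:1][N:2]1C` a five-membered ring runs from C3 to O7, on to N4, C1 and N2, and back to C3. N4 and O7 stay joined to each other, and the formal charges are gone. The cyclopropyl group remains on N4, and the two methyl groups remain on N2 and C3. C1 is now a ring methylene between two nitrogens. C3 bears four different groups, counting the ring atoms O7 and N2 with the hydrogen and the methyl group, and the product is drawn with one configuration at that centre.

What shape does the calculation give the saddle point? There the reacting atoms C1, N2, C3, O7 and N4 form a ring of five atoms, and the arrangement is endo.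

A bond's progress is the share made of its change in Wiberg bond order from end to end of the path; the energies, electronic, in the gas phase, at B3LYP-D3(BJ)/def2-SVP, count from the complex of the two partners. 20.6 kcal/mol up to the saddle point, -14.3 kcal/mol from end to end of the path. The saddle point in numbers: C1-N2 2.04 Å (bond order 0.42) and O7-C3 1.97 Å (bond order 0.43).

On the mean the two forming bonds have come 44% of their way at the saddle point; the 39 steps of its class computed alike show a median of 44%, eight of ten between 39% and 47%: this step lies inside that span. These steps split at their median reaction energy, -12.6 kcal/mol: the more downhill half has its saddle points at a median of 43%, the other half at 46%: in this class the bonds have come less far at the saddle points of the more downhill steps; this step is of the more downhill half. Over 116 classes computed alike the classes' saddle points lie at a median of 27% in the most downhill third of the classes, by their median reaction energies (-107.7 kcal/mol to -31.9 kcal/mol), of 40% in the middle third and of 51% in the third at the uphill end (-6.0 kcal/mol to +37.8 kcal/mol); this step's class, at -12.6 kcal/mol, stands in the middle third; for related steps textbooks know this direction, the more downhill the earlier the saddle point, as the Hammond postulate. On a next step of this step's class allow for 5 points to either side of the class's median: eight of ten or more of its steps lie within that; less far the more downhill that next step is.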